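`[H]/N=[C:7](\N)[C:4](=C)/[C:2](N)=[N:8]/C`

Two bonds have to change places before anything else can be said about this step: C7-N8 forms and C7-C4 breaks. The whole event is `[H]/N=[C:7](\N)[C:4](=C)/[C:2](N)=[N:8]/C>>[H]/N=[C:7](\N)[N:8](C)[C:2](N)=[C:4]=C`. In the reactant `[H]/N=[C:7](\N)[C:4](=C)/[C:2](N)=[N:8]/C` the amidine carbon C7 hangs on C4, the carbon that also carries the methylene end and is joined to C2. C2 in turn holds an amino group and the imine nitrogen N8 with its methyl group. In the product `[H]/N=[C:7](\N)[N:8](C)[C:2](N)=[C:4]=C` C7 sits on N8. As drawn, C2-N8 drops to a single bond, and C2-C4 rises to a double bond, so that C4 now stands between two double bonds. The amidine group therefore migrates from one end of the C4, C2, N8 chain to the other. At the saddle point the reacting atoms C7, C4, C2 and N8 form a ring of four atoms.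

What has to be known next? How high is the saddle point, and counted from where? A convention comes ahead of any such number: energies are given in electronic energy at B3LYP-D3(BJ)/def2-SVP in the gas phase, unless something else is named, and a barrier is counted from the minimum at the reactant end of the path. This is also the level at which the saddle point and the minima on both sides of it were optimised; every other level named below is a single point on those geometries. For the climb the calculation gives a barrier of 66.1 kcal/mol in electronic energy above the minimum at the reactant end of the path at B3LYP-D3(BJ)/def2-SVP in the gas phase. And where does the product end lie? The calculation gives a reaction energy of 26.1 kcal/mol in electronic energy between the minima at the two ends of the path at B3LYP-D3(BJ)/def2-SVP in the gas phase.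

How much of this belongs to the step, and how much to the level chosen? Take the same functional and basis set with the dispersion term left off. The calculation then gives a barrier of 65.8 kcal/mol in electronic energy above the minimum at the reactant end of the path at B3LYP/def2-SVP//B3LYP-D3(BJ)/def2-SVP in the gas phase. Held against the geometry's own level, going from B3LYP-D3(BJ)/def2-SVP to B3LYP/def2-SVP//B3LYP-D3(BJ)/def2-SVP, in electronic energy in the gas phase, moves the barrier, counted from the minimum at the reactant end of the path, by 0.4 kcal/mol, which counts as about the same. For the two ends of the path the calculation gives a reaction energy of 26.0 kcal/mol in electronic energy between the minima at the two ends of the path at B3LYP/def2-SVP//B3LYP-D3(BJ)/def2-SVP in the gas phase.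

What happens when both the functional and the basis set are exchanged? Here the calculation gives a barrier of 64.9 kcal/mol in electronic energy above the minimum at the reactant end of the path at ωB97M-V/def2-TZVP//B3LYP-D3(BJ)/def2-SVP in the gas phase. For the product end it gives a reaction energy of 25.5 kcal/mol in electronic energy between the minima at the two ends of the path at ωB97M-V/def2-TZVP//B3LYP-D3(BJ)/def2-SVP in the gas phase. As for the shift of the barrier, going from B3LYP-D3(BJ)/def2-SVP to ωB97M-V/def2-TZVP//B3LYP-D3(BJ)/def2-SVP, in electronic energy in the gas phase, lowers the barrier, counted from the minimum at the reactant end of the path, by 1.3 kcal/mol.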